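The ring in which the bonds change has five reacting atoms, and the reaction as drawn names them: `C1CC1[N+:2](=[CH2:9])[O-:1].FC(F)(F)[N:5]=[CH2:3]>>FC(F)(F)[N:5]1[CH2:9][N:2](C2CC2)[O:1][CH2:3]1`. As drawn, from left to right, this step is a 1,3-dipolar cycloaddition of a nitrone to an imine.

The left side holds two separate molecules. The nitrone `[CH2:9]=[N+:2]([O-:1])C1CC1` supplies three of the ring atoms, O1, N2 and C9: O1 carries the negative formal charge, N2 carries the positive one, and C9 is a methylene end joined to N2 by a double bond. The imine `[CH2:3]=[N:5]C(F)(F)F` supplies the other two, N5 and C3, joined by a double bond, with C3 as a second methylene end. The right side holds one neutral molecule, `FC(F)(F)N1CON(C2CC2)C1`, whose ring of five atoms contains two nitrogens and one oxygen.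

Two bonds form. C9-N5 forms between the methylene end of the nitrone and the imine nitrogen. O1-C3 forms between the nitrone oxygen and the methylene end of the imine. No bond is lost outright: C9-N2 drops to a single bond, and N5-C3 drops to a single bond. The product carries neither formal charge. At the reacting atoms, N2 bears a cyclopropyl group, N5 bears a trifluoromethyl group, and C9 and C3 each bear two hydrogens.

For both reaction energies the reactant side's energy is taken off the product side's: a difference between the separate, relaxed molecules of the two sides; the class is one in which two molecules become one; everything here is at B3LYP-D3(BJ)/def2-SVP in the gas phase, the geometries and harmonic frequencies too; 298.15 K, every species an ideal gas at 1 atm. For this step the calculation gives a reaction energy of -29.0 kcal/mol in electronic energy and of -11.6 kcal/mol in free energy: its correction is +17.4 kcal/mol. By itself the entropy term is +14.0 kcal/mol: of two molecules' translation and rotation only one molecule's is left in the product; the rest of the correction, +3.4 kcal/mol, is zero-point energy and thermal enthalpy. For the 22,021 computed steps of whatever class in which two molecules become one, the largest with 28 non-hydrogen atoms, the corrections have their median at +18.1 kcal/mol; +16.1 kcal/mol to +19.7 kcal/mol holds four in five; where no class is known, add 18.1 kcal/mol to the electronic reaction energy and keep a margin of 2.0 kcal/mol. That margin comes from the classes counted, most of them cycloadditions, and does not hold for every class: many steps that join two molecules add only about 15 kcal/mol. Set apart as this class, 73 counted steps show a median correction of +17.6 kcal/mol, with +17.0 kcal/mol to +18.6 kcal/mol for four in five; this step lies inside that range. To estimate the reaction energy in free energy of a further step of this class, add 17.6 kcal/mol to its electronic reaction energy and allow 1.0 kcal/mol, that range's farthest reach from its median; it is the correction's spread that the margin measures: how accurate the reaction energy is at this level is another matter. On this step, by the count of molecules alone, -29.0 kcal/mol plus 18.1 kcal/mol gives -10.9 kcal/mol, 0.7 kcal/mol from the computed -11.6 kcal/mol: inside the count's margin of 2.0 kcal/mol. By the class's median, -29.0 kcal/mol plus 17.6 kcal/mol, the estimate for this step is -11.4 kcal/mol: a gap of 0.2 kcal/mol to the computed -11.6 kcal/mol, inside the class's margin of 1.0 kcal/mol; on this step the class's rule is the closer of the two.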